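Look first at what sits on the reacting atoms. In `CC[CH:2]=[N+:6]=[N-:3]` the carbon C2 carries an ethyl group and is joined to N6, which is joined to the terminal N3. In `CN(C)[CH:4]=[CH2:9]` the carbon C4 carries the dimethylamino group, and C9 is the bare methylene end. The product is `CC[C@H:2]1[N:6]=[N:3][C@H:4](N(C)C)[CH2:9]1`, a ring of five atoms as drawn. Which bonds are new? C2-C9 forms and N3-C4 forms, while C9-C4 drops to a single bond and C2-N6 drops to a single bond.

What would you expect from these drawings alone? The forecaster reasoned that the amino lone pair pushes density onto C9, and that C9 would attack C2 while N3 closes onto C4. It reasoned that the ethyl group would work slightly against this pairing, but it expected the gap between the frontier orbitals of the two partners to stay small. The forecaster concluded that the barrier should lie somewhat below that of an unactivated alkene. For the reaction energy, the forecaster argued that trading two pi bonds for two sigma bonds should release much energy. It thought that the enamine would give up the conjugation of its lone pair, and that the product would therefore fall short of the best cases.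

Now you need a convention: unless something else is named, an energy here is an electronic energy at ωB97M-V/def2-TZVP on geometries from B3LYP-D3(BJ)/def2-SVP in the gas phase, and a barrier is counted from the separated molecules. For this saddle point the calculation finds a 17.6 kcal/mol barrier in electronic energy above the separated molecules at ωB97M-V/def2-TZVP//B3LYP-D3(BJ)/def2-SVP in the gas phase. On the height of the climb, the blind forecast of 20.0 kcal/mol for the barrier in electronic energy above the separated molecules at ωB97M-V/def2-TZVP//B3LYP-D3(BJ)/def2-SVP in the gas phase lies 2.4 kcal/mol over the calculated value. The blind forecast of -32.0 kcal/mol for the reaction energy in electronic energy between the separate, relaxed molecules of the two sides at ωB97M-V/def2-TZVP//B3LYP-D3(BJ)/def2-SVP in the gas phase lies 6.1 kcal/mol over the calculated value.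

Is that one number the barrier? It is one of several. Take the kinds of energy in turn: going from electronic energy to electronic energy with zero-point energy at B3LYP-D3(BJ)/def2-SVP in the gas phase raises the barrier, counted from the separated molecules, by 1.4 kcal/mol. The enthalpy of activation is the difference in enthalpy between the saddle point and the starting molecules, thermal energy included. Here going from electronic energy to enthalpy at B3LYP-D3(BJ)/def2-SVP in the gas phase moves the barrier, counted from the separated molecules, by 0.7 kcal/mol, which counts as about the same. Next comes a 31.8 kcal/mol barrier in free energy (harmonic, 1 atm) above the separated molecules at ωB97M-V/def2-TZVP//B3LYP-D3(BJ)/def2-SVP in the gas phase. With the other treatment of the low modes you get a 32.2 kcal/mol barrier in free energy (low modes after Grimme, 1 atm) above the separated molecules at ωB97M-V/def2-TZVP//B3LYP-D3(BJ)/def2-SVP in the gas phase. Change the standard state and you have a 29.9 kcal/mol barrier in free energy (harmonic, 1 M) above the separated molecules at ωB97M-V/def2-TZVP//B3LYP-D3(BJ)/def2-SVP in the gas phase.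

What do other levels say on the same geometries? Side by side, with the saddle point and the minima on both sides kept as optimised at B3LYP-D3(BJ)/def2-SVP, the barrier in electronic energy above the separated molecules in the gas phase comes to 13.1 kcal/mol at B3LYP-D3(BJ)/def2-SVP, 14.8 kcal/mol at PBE0-D3(BJ)/def2-TZVP, 16.8 kcal/mol at ωB97X-D/6-311+G(d,p), 16.6 kcal/mol at ωB97X-D/def2-SVP and 17.6 kcal/mol at ωB97M-V/def2-TZVP.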